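As drawn, the reactant `FC(F)[C@@H:3]([O:7][CH:9]=[CH2:4])[CH:6]=[CH2:5]` has one substituent on its reacting atoms: a difluoromethyl group on C3, the carbon that also bears O7 and the vinyl group made of C6 and C5. O7 carries a second vinyl group, made of C9 and C4. On the way to `FC(F)/[CH:3]=[CH:6]\[CH2:5][CH2:4][CH:9]=[O:7]`, C4-C5 forms and O7-C3 breaks. C9-O7 rises to a double bond, C3-C6 rises to a double bond, C4-C9 drops to a single bond, and C6-C5 drops to a single bond. The reacting atoms form a ring of six atoms at the transition state, a chair.

The forecaster reasoned that the cis alkene of the product would require the difluoromethyl group to stand pseudoaxial in this chair. It expected that placement to cost some energy against an equatorial one. The forecaster thought that the group pulls electrons away from C3, and that this should add further to the climb while the bond to oxygen loosens. For the energy balance, the forecaster argued that the new carbonyl group should make the product the more stable side. It expected the cis alkene to take back a part of that gain.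

For the energies that follow, the level is ωB97M-V/def2-TZVP//B3LYP-D3(BJ)/def2-SVP in the gas phase and the energies are given in electronic energy, unless something else is named; a barrier is counted from the reactant at its lowest located minimum. In that convention the saddle point has a barrier of 32.4 kcal/mol in electronic energy above the reactant at its lowest located minimum at ωB97M-V/def2-TZVP//B3LYP-D3(BJ)/def2-SVP in the gas phase. On the height of the climb, the blind forecast of 32.0 kcal/mol for the barrier in electronic energy above the reactant at its lowest located minimum at ωB97M-V/def2-TZVP//B3LYP-D3(BJ)/def2-SVP in the gas phase came out 0.4 kcal/mol too low, which counts as a hit. Across the two sides, the optimised molecules give a reaction energy in electronic energy between the separate, relaxed molecules of the two sides at ωB97M-V/def2-TZVP//B3LYP-D3(BJ)/def2-SVP in the gas phase that comes to -18.5 kcal/mol. The blind forecast of -18.0 kcal/mol for the reaction energy in electronic energy between the separate, relaxed molecules of the two sides at ωB97M-V/def2-TZVP//B3LYP-D3(BJ)/def2-SVP in the gas phase came out 0.5 kcal/mol too high, which counts as a hit.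

The starting point of the count can be varied. Followed back from the saddle point, the path gives a barrier of 30.2 kcal/mol in electronic energy above the minimum at the reactant end of the path at ωB97M-V/def2-TZVP//B3LYP-D3(BJ)/def2-SVP in the gas phase.

The level can be varied on the same geometries. Set side by side, the barrier in electronic energy above the reactant at its lowest located minimum in the gas phase, always with the saddle point and the minima on both sides as optimised at B3LYP-D3(BJ)/def2-SVP, comes to 25.7 kcal/mol at B3LYP-D3(BJ)/def2-SVP, 26.4 kcal/mol at B3LYP/6-31G(d), 31.8 kcal/mol at ωB97X-D/6-311+G(d,p) and 32.4 kcal/mol at ωB97M-V/def2-TZVP. Against the level of the geometry itself, in electronic energy in the gas phase, the change from B3LYP-D3(BJ)/def2-SVP to B3LYP/6-31G(d)//B3LYP-D3(BJ)/def2-SVP moves the barrier, counted from the reactant at its lowest located minimum, by 0.7 kcal/mol, which counts as about the same. For the other functional, in electronic energy in the gas phase, the change from B3LYP-D3(BJ)/def2-SVP to ωB97X-D/6-311+G(d,p)//B3LYP-D3(BJ)/def2-SVP raises the barrier, counted from the reactant at its lowest located minimum, by 6.1 kcal/mol.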